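What happens when this ketene meets acetylene, and how high is the barrier?

Start with the groups in the drawing: `C[C:6](=[O:5])[C:2](c1cccnc1)=[C:1]=[O:9].[CH:10]#[CH:7]>>C[c:6]1[o:5][cH:10][cH:7][c:1](=[O:9])[c:2]1-c1cccnc1`. As drawn, from left to right, this step is a [4+2] cycloaddition of an alpha-oxoketene with an alkyne to a 4H-pyran-4-one.

The ketene carries its reacting atoms in a chain of four: O5, C6, C2 and C1. O5 is a carbonyl oxygen, double-bonded to C6. C6 also bears a methyl group, and these three parts make up an acetyl group on C2. C2 holds no hydrogen. It is joined to C6 by a single bond and to C1 by a double bond, and it bears a pyridine ring. One ring carbon lies between the point of attachment and the ring nitrogen. C1 is the middle carbon of the ketene unit, with a double bond to C2 and a double bond to O9, and it holds no hydrogen either.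

The partner is plain acetylene. C10 and C7 are joined by a triple bond, and each bears one hydrogen and no other group.

Now the changes between these labelled atoms. Two bonds form, O5-C10 and C1-C7, and they tie the two ends of the chain to the two carbons of acetylene. Within the chain, O5-C6 drops to a single bond, C6-C2 rises to a double bond, and C2-C1 drops to a single bond. C10-C7 is a double bond in the product. No bond breaks in the drawing.

New in the product is a six-membered ring made of O5, C10, C7, C1, C2 and C6. O5 is now the ring oxygen, set between C6 and C10, and C1 bears O9 as a ring carbonyl oxygen. C6 still bears the methyl group, C2 the pyridine ring, and C10 and C7 one hydrogen each.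

B3LYP-D3(BJ)/def2-SVP for energies, geometries and harmonic frequencies alike, ideal gases at 298.15 K and 1 atm each; in this class two molecules meet at the saddle point, and barriers count from the separated molecules. Added here are the changes in zero-point energy and thermal enthalpy and the entropy term, which is minus the temperature times the change in entropy. 17.2 kcal/mol in electronic energy, 28.5 kcal/mol in free energy: a correction of +11.3 kcal/mol. The entropy term alone comes to +11.1 kcal/mol: at the saddle point two molecules move as one unit, and free motion has turned into vibration. 239 reactions counted for the class: a median correction of +12.7 kcal/mol, four in five between +11.4 kcal/mol and +13.9 kcal/mol; here it lies under that range. A margin of 1.3 kcal/mol around the electronic barrier plus 12.7 kcal/mol took in at least four in five of these reactions: keep it for a further reaction. This reaction's own sum, 29.9 kcal/mol, misses the computed 28.5 kcal/mol by 1.4 kcal/mol: outside the margin.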